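I begin with the drawing the forecaster had in front of it: `[C@@H]12CN(c3c(cc4[c:6](=[O:9])[nH:2]c(n(C5CC5)c4c3OC)=O)F)C[C@H]2NCCC1.C[OH:4]>>C1CN[C@@H]2CN(c3c(c4c([c:6]([OH:9])[n:2]c(=O)n4C4CC4)cc3F)OC)C[C@@H]2C1.C[OH:4]`. The forecaster pictured the methanol as a bridge between N2 and O9. The forecaster saw the drawings, the bonds that change, the method and what was asked, and no number. The step is a proton shift from a nitrogen to the oxygen of the carbonyl group beside it, with methanol carrying the proton.

I read the drawing myself. In the substrate, N2 bears H2 and is bonded to C6, and C6 carries O9 as a carbonyl oxygen. The methanol holds H4 on O4. In the products, the former H4 sits on O9 and the former H2 sits on O4. The bonds O9-H4 and H2-O4 form. The bonds N2-H2 and H4-O4 break.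

Back to the forecaster. It reasoned that both proton shifts would be concerted. It expected the relay through methanol to spare the cost of a direct shift. The forecaster judged the step uphill because a carbonyl group becomes a hydroxy imine. It expected the barrier to exceed the energy of the product. It reasoned that the reverse step would be easy. The forecaster argued that two flanking carbonyl groups would make the hydrogen on N2 fairly acidic. It expected conjugation with the aryl ring to make O9 more basic. Both features should help the relay. The forecaster concluded with one figure for the barrier.

The lengths came next. The forecaster reasoned that an uphill step would have a somewhat late, asynchronous transition state. It expected the proton arriving on O9 to be well advanced. H2 should sit between N2 and O4 with a fairly long new bond to O4.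

I turn to the calculation.

Both energies and geometries are those of OrbMol v2, which is a neural network potential. The potential approximates ωB97M-V/def2-TZVPD. Electronic energies were corrected by a small network taught on similar steps at the potential's target DFT level. Barriers count from the partners' complex, in gas-phase electronic energy.

I want the energy of the step. The calculation places it at a reaction energy that comes to 10.0 kcal/mol from start to end of the path, with the products together as one complex.

The height is next. The saddle point has a barrier that comes to 19.4 kcal/mol. The blind forecast of 18.0 kcal/mol for the barrier turned out 1.4 kcal/mol too low. A single conformer and arrangement of the partners was followed, and a lower one may exist.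

I turn to the bonds at the transition state. Wiberg bond orders stem from GFN2-xTB. The two bonds on H2 show an N2-H2 bond order of 0.34 in the transition structure and an H2-O4 bond order of 0.52. The two bonds on H4 show an H4-O4 bond order of 0.45 and an O9-H4 bond order of 0.39. Around C6 I read a C6-N2 bond order of 1.35 and a C6-O9 bond order of 1.37.

Now the distances, and I take the breaking bonds. The reactant side has N2-H2 of length 1.02 Å in the path's first minimum and an H4-O4 distance of 0.97 Å at the path's start. The saddle point has N2-H2 at 1.34 Å at the saddle and an H4-O4 distance of 1.19 Å at the transition state.

I move to the oxygen of the carbonyl group. The product side has O9-H4 measuring 1.00 Å at the end of the path. The saddle point has O9-H4 measuring 1.24 Å. The forecast of 1.13 Å for O9-H4 was 0.11 Å too short.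

One bond remains, the one from H2 to the methanol oxygen. The product side has H2-O4 of length 0.98 Å at the path's product end. The saddle point has an H2-O4 separation of 1.16 Å. The guess of 1.25 Å for H2-O4 lay 0.09 Å too long. Zero-point energy is not part of the electronic energies, and a hydrogen moves in this step.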